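`O=C(c1ccco1)[CH:4]=[CH2:2].FC(F)(F)[C:5](=[O:9])[O:7][OH:1]`

I start with the drawing. C4 carries a carbonyl group, and the carbonyl carbon carries a furan ring. C4 keeps one hydrogen. C2 is a methylene end, joined to C4 by a double bond. In the other molecule, C5 carries the trifluoromethyl group, a double bond to O9 and a single bond to O7. O7 is joined to O1, and O1 carries H1. The drawn change is `O=C(c1ccco1)[CH:4]=[CH2:2].FC(F)(F)[C:5](=[O:9])[O:7][OH:1]>>O=C(c1ccco1)[C@H:4]1[CH2:2][O:1]1.FC(F)(F)[C:5]([OH:9])=[O:7]`.

As drawn, from left to right, this step is an epoxidation of an alkene by a peracid (the Prilezhaev reaction).

I read the bonds off both sides. Three bonds form: C2-O1, C4-O1 and H1-O9. Two break: O1-H1 and O1-O7. C2, C4 and O1 close a ring. C2-C4 drops to a single bond. C5-O9 drops to a single bond, and O7-C5 rises to a double bond. H1 ends up on O9.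

That is the bookkeeping. The drawing leaves two matters open: the place of the transition state and the order of the bond changes. I commit to following the path from the reactant end.

First the ground rules for my numbers. Barriers are counted from the complex of the two partners; unless something else is named they are given in electronic energy, in the gas phase, at B3LYP-D3(BJ)/def2-SVP. The charges are IAO charges and the bond orders are of Wiberg's kind, in the IAO basis.

I fix my eye on O1 and its neighbours: C2, C4, O7 and H1. 25% of the way along the stretch of the path in which the bonds change the electronic energy at B3LYP-D3(BJ)/def2-SVP in the gas phase lies 17.9 kcal/mol above the complex of the two partners; C2-O1 measures 2.12 Å (bond order 0.22), C4-O1 measures 2.27 Å (0.17), H1-O9 measures 1.73 Å (0.11), O1-H1 measures 1.00 Å (0.75), O1-O7 measures 1.70 Å (0.68).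

Where does the transition state lie? 36% of the stretch of the path in which the bonds change lies before the transition state. The transition state is s-cis: the non-reacting carbonyl group on C4 has its oxygen on the same side of its bond to C4 as the double bond C2-C4.

I note that and move on to the height. The climb to the transition state comes out as a barrier of 19.1 kcal/mol above the complex of the two partners, in electronic energy at B3LYP-D3(BJ)/def2-SVP in the gas phase. Beside it stands a barrier of 26.7 kcal/mol above the complex of the two partners, in electronic energy at ωB97M-V/def2-TZVP//B3LYP-D3(BJ)/def2-SVP in the gas phase.

How far have the bonds come at the transition state? At the transition state the several forming and breaking bonds stand, on average, at 26% of their change in bond order; under 40% counts as early and over 60% as late, so it is early; the per cent of the stretch measures something else, the place on the way.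

Do the bonds change together or one after the other? Along the path O1-O7 changes before H1-O9. Along the path H1-O9 and O1-H1 change together. The path runs in one stage.

Now I look at H1 again, with O1 on one side and O9 on the other. 99% of the way along the stretch of the path in which the bonds change the electronic energy at B3LYP-D3(BJ)/def2-SVP in the gas phase lies 25.6 kcal/mol below the complex of the two partners; C2-O1 measures 1.46 Å (bond order 0.91), C4-O1 measures 1.63 Å (0.82), H1-O9 measures 1.09 Å (0.63), O1-H1 measures 1.52 Å (0.21), O1-O7 measures 2.32 Å (0.02).

The path goes on beyond the point at 99% of that stretch: the energy there is still 29.1 kcal/mol above the minimum at the product end of the path. The calculation gives a reaction energy of -54.7 kcal/mol between the minima at the two ends of the path, in electronic energy at B3LYP-D3(BJ)/def2-SVP in the gas phase.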